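`CC(C)O/[C:8](=[CH:4]/[CH-:7][N+:5]#[C:9]C)[CH3:3]`

I start with the drawing. C8 carries an isopropoxy group and the methyl carbon C3, and it is double-bonded to C4. C4 is joined to C7, which bears the formal negative charge. C7 sits on N5, which bears the formal positive charge. N5 is triple-bonded to C9, and C9 carries a second methyl group. So one methyl group hangs at one end of the chain, and the nitrile carbon C9 stands at the other.

Here is the step as drawn: `CC(C)O/[C:8](=[CH:4]/[CH-:7][N+:5]#[C:9]C)[CH3:3]>>CC(C)O[C:8](/[CH:4]=[CH:7]\[N:5]=[CH:9]\C)=[CH2:3]`.

I read off the changes. The H3-C3 bond breaks and the H3-C9 bond forms. C3-C8 rises to a double bond. C4-C7 rises to a double bond. C8-C4 drops to a single bond. C3 ends as a methylene carbon, and C9 ends with the former H3, its methyl group and a double bond to N5.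

As drawn, from left to right, this step is a [1,6] shift of hydrogen from a methyl group, cis to the dipole on the far carbon of the vinyl group, to the nitrile carbon of a C-vinyl nitrile ylide, giving a 2-azatriene.

Now I put my questions. How high is the barrier? What happens to that number when I change the kind of energy? What happens when I change the level on the same geometries? Where does the step end?

I fix my reference now: unless something else is named, barriers are counted from the minimum at the reactant end of the path and given in electronic energy, in the gas phase, at ωB97M-V/def2-TZVP//B3LYP-D3(BJ)/def2-SVP.

I commit to the bare number, and the calculation gives a 14.1 kcal/mol barrier in electronic energy above the minimum at the reactant end of the path at ωB97M-V/def2-TZVP//B3LYP-D3(BJ)/def2-SVP in the gas phase.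

I take the next kind of energy and note an 11.8 kcal/mol barrier in electronic energy with zero-point energy above the minimum at the reactant end of the path at ωB97M-V/def2-TZVP//B3LYP-D3(BJ)/def2-SVP in the gas phase.

Enthalpy comes next, and I write down a 10.9 kcal/mol barrier in enthalpy above the minimum at the reactant end of the path at ωB97M-V/def2-TZVP//B3LYP-D3(BJ)/def2-SVP in the gas phase.

Now free energy enters, and the calculation has a 13.8 kcal/mol barrier in free energy (harmonic, 1 atm) above the minimum at the reactant end of the path at ωB97M-V/def2-TZVP//B3LYP-D3(BJ)/def2-SVP in the gas phase.

I change the standard state and record a 13.8 kcal/mol barrier in free energy (harmonic, 1 M) above the minimum at the reactant end of the path at ωB97M-V/def2-TZVP//B3LYP-D3(BJ)/def2-SVP in the gas phase.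

One treatment remains. The method after Grimme places each vibration's entropy between that of a harmonic oscillator and that of a free rotor, nearer the rotor the softer the vibration, while zero-point energy and enthalpy stay harmonic.

With that treatment I get a 13.1 kcal/mol barrier in free energy (low modes after Grimme, 1 atm) above the minimum at the reactant end of the path at ωB97M-V/def2-TZVP//B3LYP-D3(BJ)/def2-SVP in the gas phase.

At the other standard state I get a 13.1 kcal/mol barrier in free energy (low modes after Grimme, 1 M) above the minimum at the reactant end of the path at ωB97M-V/def2-TZVP//B3LYP-D3(BJ)/def2-SVP in the gas phase.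

Now I keep the geometries and change the level. One set of structures, the saddle point and the minima on both sides as optimised at B3LYP-D3(BJ)/def2-SVP, gives a barrier in electronic energy above the minimum at the reactant end of the path in the gas phase of 11.0 kcal/mol at B3LYP-D3(BJ)/def2-SVP, 14.6 kcal/mol at M06-2X/6-311+G(d,p), 15.1 kcal/mol at M06-2X/def2-TZVP, 9.5 kcal/mol at PBE0-D3(BJ)/def2-SVP and 14.1 kcal/mol at ωB97M-V/def2-TZVP.

I go through the shifts one at a time. Set against B3LYP-D3(BJ)/def2-SVP, M06-2X/6-311+G(d,p)//B3LYP-D3(BJ)/def2-SVP raises the barrier, counted from the minimum at the reactant end of the path, by 3.6 kcal/mol; both barriers are in electronic energy in the gas phase. Next, set against B3LYP-D3(BJ)/def2-SVP, M06-2X/def2-TZVP//B3LYP-D3(BJ)/def2-SVP raises the barrier, counted from the minimum at the reactant end of the path, by 4.1 kcal/mol; both barriers are in electronic energy in the gas phase. Then, set against B3LYP-D3(BJ)/def2-SVP, PBE0-D3(BJ)/def2-SVP//B3LYP-D3(BJ)/def2-SVP lowers the barrier, counted from the minimum at the reactant end of the path, by 1.5 kcal/mol; both barriers are in electronic energy in the gas phase.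

That leaves my last question, where the step leads.

The step has a -17.6 kcal/mol reaction energy in electronic energy between the minima at the two ends of the path at B3LYP-D3(BJ)/def2-SVP in the gas phase.

It also has a -23.4 kcal/mol reaction energy in electronic energy between the minima at the two ends of the path at ωB97M-V/def2-TZVP//B3LYP-D3(BJ)/def2-SVP in the gas phase.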